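`[c:2]1([cH:3]ccc[c:1]1[Cl:8])-[c:5]1[cH:6]ccc[c:10]1S(N1C[C@@H](C(=O)O)CCC1)(=[O:7])=O`

Look first at the rings: a pair of benzene rings joined directly by the bond C5-C2. The ring holding C5 carries a sulfonyl group on C10, and the sulfur of that group is bonded to the nitrogen of a piperidine ring, which in turn bears a carboxylic acid. Here is the drawing: `[c:2]1([cH:3]ccc[c:1]1[Cl:8])-[c:5]1[cH:6]ccc[c:10]1S(N1C[C@@H](C(=O)O)CCC1)(=[O:7])=O`. The moving part is the bond C5-C2, the only link between the benzene rings. What does that link allow? The motion is a biaryl-type turn through the plane. What sits beside the link? Next to the axis, C10 bears a sulfonyl group, C6 bears a hydrogen, C1 bears a chlorine and C3 bears a hydrogen. Which positions meet on the way through? In the flat form C10 lines up with C3, and C6 with C1. The energies and structures stem from a neural network potential named OrbMol v2.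

Here is a forecast made from the drawing alone. The forecaster saw two occupied ortho positions and concluded that the rings began far from coplanar, yet short of a full right angle, as a slight tilt regained a little conjugation and let a sulfonyl oxygen such as O7 settle against the face of the chlorinated ring. This passage looked like the easier of the pair, for each large group met a hydrogen, whereas the alternative forced sulfonyl against chlorine. Even so, the forecaster counted clashes on both edges at once, judging chlorine passing hydrogen as moderate and sulfonyl passing hydrogen as worse. The tetrahedral sulfur could turn its oxygens to straddle the ring plane, the forecaster reasoned, leaving H3 to nestle between them, perhaps with a weak attraction to oxygen. The nitrogen and piperidine ring were expected to turn outward, while the remote carboxylic acid contributed little. Bending rings, a stretched central bond and in-plane splaying of the substituents were to relieve the remaining strain, and the forecaster settled on a barrier like that of a doubly ortho-substituted biaryl with fairly large groups.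

Now turn to the calculation. The measure is gas-phase electronic energy, from the starting minimum, except where stated. The passage costs a 23.9 kcal/mol barrier in electronic energy. The path was followed from one starting conformer. For the barrier in electronic energy the forecast was 16.0 kcal/mol, 7.9 kcal/mol too low. The calculation also gives 24.7 kcal/mol as the free energy of activation at 298 K (low modes after Grimme). Where does the turn end? The second minimum sits 3.0 kcal/mol above the first in electronic energy. The free energy of the step at 298 K comes to 1.9 kcal/mol. The profile also holds a barrier of 20.9 kcal/mol in electronic energy for the way back. The potential was trained to match ωB97M-V in def2-TZVPD. What happens to the shape along the path? In the form it leaves the twist of one ring against the other is about 70°, at the transition state 7°, in the form it reaches about 85°. For the twist at the start the forecast came to 73°, about 3° too wide. The dihedral angle C10-C5-C2-C1 measures 170° at the saddle. Which contacts does the passage bring in? At the saddle point, where C10 meets C3, O7···H3 is down to 1.96 Å. On the edge where C6 faces C1, the closest contact at the transition state is H6···Cl8 at 2.21 Å. And how does the frame around the axis respond? At the transition state C5-C2 is 1.51 Å; it is 1.49 Å in the form it leaves and 1.49 Å in the form it reaches. At the saddle point the angle C5-C2-C1 comes to 127°; it is 121° in the form it leaves and 121° in the form it reaches. The passage with C10 facing C1 was not computed.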